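In `O=C(C[C:1](CC(=O)C(F)(F)F)=[O+:7][O-:9])C(F)(F)F.CC[OH:4]>>CC[O:4][C:1](CC(=O)C(F)(F)F)(CC(=O)C(F)(F)F)[O:7][OH:9]`, the bonds to be made are C1-O4 and O9-H4, and the bond to be broken is O4-H4. As drawn, from left to right, this step is an addition of the O-H bond of a single water or alcohol molecule across a carbonyl oxide, computed in the gas phase.

The left side holds two molecules. One is the carbonyl oxide `O=C(C[C:1](CC(=O)C(F)(F)F)=[O+:7][O-:9])C(F)(F)F`, whose central carbon, C1, is doubly bonded to O7, and O7 in turn carries the terminal oxygen O9. As drawn, O7 bears a formal positive charge and O9 a formal negative charge, and the molecule as a whole is neutral. C1 also carries two identical arms, each a methylene group joined to a ketone carbonyl whose carbon bears a trifluoromethyl group. The other molecule is ethanol, `CC[OH:4]`, whose oxygen O4 is bonded to the ethyl group and to H4.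

The right side holds one molecule, `CC[O:4][C:1](CC(=O)C(F)(F)F)(CC(=O)C(F)(F)F)[O:7][OH:9]`, with no formal charge on any atom. O4 now links the ethyl group to C1, as an ethoxy group. H4 passes from O4 to O9, and O9 now ends a hydroperoxy group that is attached to C1 through O7. C1-O7 drops to a single bond. C1 carries four single bonds in the product: one to O4, one to O7 and one to the methylene carbon of each arm.

The geometries come from B3LYP-D3(BJ)/def2-SVP and stay the same at both levels; electronic energies in the gas phase are used throughout; each reaction energy is taken between the separate, relaxed molecules of the two sides. At B3LYP/def2-SVP this step's reaction energy is -40.9 kcal/mol; at B3LYP-D3(BJ)/def2-SVP it is -47.6 kcal/mol; that is a shift of -6.7 kcal/mol. Among the 124 steps counted for this class, the median shift is -4.9 kcal/mol and eight of ten fall between -6.9 kcal/mol and -2.9 kcal/mol; this step is not among those counted; it lies inside that span. On a further step of the class, take 4.9 kcal/mol off its reaction energy at B3LYP/def2-SVP to estimate the one at B3LYP-D3(BJ)/def2-SVP, give or take 2.0 kcal/mol, that span's farthest reach from its median; that margin is on the change of level alone. This step by the rule: -40.9 kcal/mol less 4.9 kcal/mol comes to -45.8 kcal/mol, against -47.6 kcal/mol at B3LYP-D3(BJ)/def2-SVP, a gap of 1.8 kcal/mol, inside the margin; without the median shift the two values lie 6.7 kcal/mol apart.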